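`COc1ccc(-[c:6]2[n:10][n:3][cH:5][n:11][n:8]2)cc1.C[C:2]#[CH:1]>>COc1ccc([C@@:6]23[N:10]=[N:3][C@@H:5]([N:11]=[N:8]2)[CH:1]=[C:2]3C)cc1`

`COc1ccc(-[c:6]2[n:10][n:3][cH:5][n:11][n:8]2)cc1.CO[C:2]#[CH:1]>>COc1ccc([C@@:6]23[N:10]=[N:3][C@@H:5]([N:11]=[N:8]2)[CH:1]=[C:2]3OC)cc1`

Taken from left to right as drawn, each of the two reactions is a Diels-Alder reaction of an azine with an alkyne.

The single change between the two reactions is the group on C2 of the alkyne: a methyl group in the methyl member, and a methoxy group, bound through its oxygen, in the methoxy member. On the left-hand side of each reaction stand two molecules. One is the same in both members: a six-membered ring of four nitrogen atoms and two carbon atoms, in the ring order C6, N10, N3, C5, N11, N8, with an aryl group on C6 and a hydrogen on C5. The other is the alkyne, whose triple bond joins C2 to C1, and C1 carries a hydrogen. On the right-hand side stands one bicyclic molecule, in which the bridgeheads C6 and C5 are linked by three bridges of two atoms each: N10-N3, N8-N11 and C2-C1. The right-hand side has two new bonds, C6-C2 and C5-C1. As drawn, no connection between two atoms is gone. C2-C1 drops from a triple to a double bond. N10-N3 and N8-N11 each rise to a double bond. C6-N8, C6-N10, N11-C5 and N3-C5 each drop to a single bond. The changed group stands on C2 on both sides: on the left-hand side at one end of the triple bond, on the right-hand side on a carbon bonded to C6 and doubly bonded to C1. In each member it sits on an atom whose bonds change.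

The structures of reactants and products were optimised once, at B3LYP-D3(BJ)/def2-SVP, and both levels use them; reaction energies are ranked with their signs, the more negative being the lower, and not ranked at 1.0 kcal/mol or less apart; only the level changes; the reaction energies stay electronic and in the gas phase; both reaction energies are defined alike: the difference between the separate, relaxed molecules of the two sides, with the left-hand side subtracted. The reaction energies at B3LYP-D3(BJ)/def2-SVP are -33.7 kcal/mol (the methyl member) and -41.7 kcal/mol (the methoxy member): a difference of 8.0 kcal/mol, and the methoxy member lies lower. The methyl member has a reaction energy of -29.6 kcal/mol at B3LYP-D3(BJ)/def2-TZVP, the methoxy member one of -37.3 kcal/mol, so that the methoxy member lies 7.7 kcal/mol lower. The methoxy member's reaction energy less the methyl member's equals the energy of an exchange on paper, in which the methoxy member's reaction runs forwards and the methyl member's backwards. As the level changes, the methyl member's reaction energy shifts by +4.1 kcal/mol, the methoxy member's by +4.4 kcal/mol; with its sign, the difference is -8.0 kcal/mol before and -7.7 kcal/mol after the change, 0.3 kcal/mol apart. For this class the count runs over 100 pairs, which draw on 84 reactions: 0.6 kcal/mol is the median size of a difference's change, 4.9 kcal/mol that of a reaction energy's shift; in eight pairs out of ten the change is 1.0 kcal/mol or less; a lower member is named at B3LYP-D3(BJ)/def2-SVP in 82 pairs; at B3LYP-D3(BJ)/def2-TZVP that member stays lower in 77, gives way in none, and the call is too close in 5; this pair is one of the pairs counted for the class. In the case of one more pair from this class, the difference at B3LYP-D3(BJ)/def2-TZVP can be put equal to the one at B3LYP-D3(BJ)/def2-SVP, a rule that is off by 1.0 kcal/mol or less eight times out of ten; the lower member stays the lower in 77 of 82 pairs that can be ranked; for a single reaction energy the median shift is 4.9 kcal/mol: at least twice a difference's 0.6 kcal/mol; the counts compare one setting with the other and give no verdict on either level. In this pair the difference changes by 0.3 kcal/mol, within the rule's 1.0 kcal/mol; at B3LYP-D3(BJ)/def2-SVP as at B3LYP-D3(BJ)/def2-TZVP, the lower reaction energy belongs to the methoxy member.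

How often such an estimate holds was counted on some computed cases of the class; for further cases it may hold less often.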